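`CC[C:1](O)=[O:3].C[CH2:9][CH:4](C)[NH2:8]`

The bonds to be made are C9-C1 and H8-O3, and those to be broken are C4-C9 and N8-H8, in the reaction `CC[C:1](O)=[O:3].C[CH2:9][CH:4](C)[NH2:8]>>[H]/[N:8]=[CH:4]\C.CC[C:1](O)([OH:3])[CH2:9]C`. What changes in this step is this: a carbon-carbon bond forms, a hydrogen-oxygen bond forms, a carbon-carbon bond breaks, a hydrogen-nitrogen bond breaks, a carbon-nitrogen single bond becomes a double bond and a carbon-oxygen double bond becomes a single bond; the class of this step holds steps that start from two molecules, taken from a public data set and computed anew, that share one pattern of such changes with it. The sorting looks at the changing bonds and at which of them share an atom, at nothing beyond in the molecules; the members hold up to 10 non-hydrogen atoms. The acid `CC[C:1](=[O:3])O` is propanoic acid: its carboxyl carbon C1 is bonded to an ethyl group and a hydroxyl group, and doubly bonded to O3. The amine `C[CH2:9][CH:4](C)[NH2:8]` is a primary amine on a chain of four carbons. Its C4 carries a methyl group, one hydrogen, the amino nitrogen N8 and the methylene carbon C9. C9 is bonded in turn to a terminal methyl group, and N8 carries two hydrogens, one of them H8. Both molecules are neutral and hold no ring. C4-C9 breaks, which splits the chain of the amine into two fragments of two carbons each, and the new bond C9-C1 joins one of these fragments to the carboxyl carbon. N8-H8 breaks and H8-O3 forms, with H8 now on the oxygen. C1-O3 drops to a single bond, and C4-N8 rises to a double bond. At the saddle point, the reacting atoms C1, O3, H8, N8, C4 and C9 form a ring of six atoms. The products are `[H]/[N:8]=[CH:4]\C`, an imine whose C4 bears a methyl group and one hydrogen and whose N8 bears one hydrogen, and `CC[C:1](O)([OH:3])[CH2:9]C`, a geminal diol whose C1 bears two ethyl groups and two hydroxyl groups. Counted from the separated molecules: electronic energies, gas phase, geometries from B3LYP-D3(BJ)/def2-SVP throughout. +0.8 kcal/mol: by so much this step's barrier moves from M06-2X/def2-TZVP, 83.2 kcal/mol, to ωB97M-V/def2-TZVP, 84.0 kcal/mol. Among the 98 steps of its class computed alike the median move is +1.6 kcal/mol; between +0.6 kcal/mol and +2.7 kcal/mol lie eight of ten: this step lies inside that span. Take the barrier at M06-2X/def2-TZVP of a next step computed alike and add the median of its class; the barrier at ωB97M-V/def2-TZVP should lie within 1.1 kcal/mol of that: in the class itself that held for eight of ten or more of the steps. Taken as it is, this step's barrier at M06-2X/def2-TZVP misses the one at ωB97M-V/def2-TZVP by 0.8 kcal/mol; the sum with the median, 84.8 kcal/mol, is 0.8 kcal/mol off, within the allowance. This step is one of the 98 steps counted.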